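`[CH2:7]=[O+:3][O-:2].[OH2:9]`

The bonds to make are C7-O9 and O2-H9, and the bond to break is O9-H9, in this reaction: `[CH2:7]=[O+:3][O-:2].[OH2:9]>>[CH2:7]([O:3][OH:2])[OH:9]`. The step drawn here, read from left to right, is an addition of the O-H bond of a single water or alcohol molecule across a carbonyl oxide, computed in the gas phase. On the left stands the carbonyl oxide `[CH2:7]=[O+:3][O-:2]`, a chain of three heavy atoms, C7, O3 and O2. C7 is a methylene end with two hydrogens and a double bond to O3; O3 bears the formal positive charge, and the terminal O2 bears the formal negative charge. Beside it stands water, `[OH2:9]`, whose O9 holds H9 and one further hydrogen. On the right stands one neutral molecule, hydroxymethyl hydroperoxide, `[OH:9][CH2:7][O:3][OH:2]`. C7-O9 forms, which puts a hydroxyl group on C7, so this carbon carries two oxygens, O9 and O3. O9-H9 breaks, and H9 passes to O2, where O2-H9 is a new bond that completes a hydroperoxide group. C7-O3 drops to a single bond. By reaction energy is meant the difference between the separate, relaxed molecules of the two sides; the geometries come from B3LYP-D3(BJ)/def2-SVP and stay the same at both levels; the energies are electronic, in the gas phase. At B3LYP-D3(BJ)/def2-SVP this step's reaction energy is -53.7 kcal/mol; at B3LYP-D3(BJ)/def2-TZVP it is -46.7 kcal/mol; that is a shift of +7.0 kcal/mol. Over 95 counted steps of this class, the median shift is +8.8 kcal/mol, with eight of ten between +6.6 kcal/mol and +10.3 kcal/mol; among those counted, this step lies inside that span. Given a further step of the class, add 8.8 kcal/mol to the value at B3LYP-D3(BJ)/def2-SVP, and the result estimates its reaction energy at B3LYP-D3(BJ)/def2-TZVP, usually to within 2.2 kcal/mol, that span's farthest reach from its median; what the margin covers is the shift's spread among the counted steps, not the error of either level. This step by the rule: -53.7 kcal/mol plus 8.8 kcal/mol comes to -44.9 kcal/mol, against -46.7 kcal/mol at B3LYP-D3(BJ)/def2-TZVP; the difference, 1.8 kcal/mol, is inside the margin.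

How often such an estimate holds was counted on some computed cases of the class; for further cases it may hold less often.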